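`c1ccc(C/[C:2](=[O+:6]/[O-:1])[CH2:5]c2ccccn2)nc1`

H5-O1 has to be made and H5-C5 has to be broken in `c1ccc(C/[C:2](=[O+:6]/[O-:1])[CH2:5]c2ccccn2)nc1>>c1ccc(C/[C:2]([O:6][OH:1])=[CH:5]/c2ccccn2)nc1`. As drawn, from left to right, this step is a 1,4-shift of a hydrogen from the syn alkyl group of a carbonyl oxide to its end oxygen.

What is the reactant? It is a neutral carbonyl oxide with a chain of three heavy atoms at its centre: C2, O6 and O1. C2-O6 is drawn as a double bond. O6 carries the formal positive charge, and O1, the end oxygen, is singly bonded to O6 and carries the formal negative charge.

What stands on C2 besides oxygen? Two methylene carbons do. One of them is C5, which bears H5, one further hydrogen and a pyridine ring. The other has no label and bears a pyridine ring of its own. Each ring is joined through the carbon next to its nitrogen, and the two arms on C2 are alike as drawn.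

What does the product look like? It is a vinyl hydroperoxide, with no formal charge on any atom. H5 passes from C5 to O1, and O1 becomes the hydroxyl oxygen of the hydroperoxy group on C2. C2-O6 drops to a single bond. C5-C2 rises to a double bond, and C5 now carries one hydrogen and its ring.

How is the new double bond drawn? O6 on C2 and the pyridine ring on C5 stand on the same side of it.

As its zero a barrier has the reactant at its lowest located minimum; barriers are told in electronic energy, at B3LYP-D3(BJ)/def2-SVP; every structure stays as optimised in the gas phase; a solvent model changes the energy alone. This step's barrier stands at 19.0 kcal/mol in the gas phase and at 20.4 kcal/mol in a conductor-like polarizable continuum model of toluene; the shift with the change of medium is +1.4 kcal/mol. Across the 62 steps counted in this class, the median shift of the barrier is +1.0 kcal/mol; eight of ten lie between +0.5 kcal/mol and +1.6 kcal/mol; this step belongs to those counted and lies within that span. When a further step of the class is taken up, to get the barrier in the conductor-like model of toluene, add 1.0 kcal/mol to the one in the gas phase; the margin on that is 0.6 kcal/mol (so far does the span reach from its median); the margin is on the shift alone, not on how true the continuum model is; more than half of the median shift is margin here (0.6 kcal/mol of 1.0 kcal/mol): the direction carries to a further step, the size much less so. Worked through for this step, 19.0 kcal/mol plus 1.0 kcal/mol equals 20.0 kcal/mol; the barrier computed in the conductor-like model of toluene is 20.4 kcal/mol, and that leaves 0.4 kcal/mol, inside the margin; with nothing added the gap would be 1.4 kcal/mol.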